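In `FC(F)[C:9]1=[CH:4]CCC[C@H:8]1[N:6]=[N+:3]=[N-:2]>>FC(F)[C:9]1=[CH:8]CCC[C@@H:4]1[N:2]=[N+:3]=[N-:6]`, the bond to be made is N2-C4 and the bond to be broken is N6-C8. As drawn, from left to right, this step is a [3,3]-sigmatropic shift of an allylic azide (Winstein rearrangement). The two sides of this step are mirror images of one molecule, which a drawing without stereo marks does not show: the step is degenerate.

The carbon skeleton is a six-membered ring with one double bond. In the reactant, the azide group stands on C8 through N6, and the ring double bond is C9-C4. C9 lies between C8 and C4 and carries the difluoromethyl group, while three methylene groups link C4 to C8 along the rest of the ring. As drawn, C8-C9 rises to a double bond and C9-C4 drops to a single bond. N3 remains the central nitrogen of the azide, and the drawn negative charge stands on N2 in the reactant and on N6 in the product.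

This leaves several questions open. How long are N2-C4 and N6-C8 at the saddle point? Has one of them come further than the other? Where between the two ends of the path does the saddle point lie, and what does the passage cost?

The reactant starts with N6-C8 at 1.49 Å at the reactant end of the path, and the product has N2-C4 at 1.49 Å at the product end of the path. In the optimised saddle-point structure, N2-C4 at the transition state, 2.18 Å, and N6-C8, 2.17 Å, are about the same.

Do the bond orders show the same balance? Bond orders are Wiberg bond orders in the IAO basis and charges are IAO charges, at B3LYP-D3(BJ)/def2-SVP. The calculation places a bond order of 0.31 for N2-C4 at the transition state beside a bond order of 0.31 for N6-C8. N2-C4 stands at 33% of its change in bond order, while N6-C8 stands at 66% of its change in bond order. Along the path N2-C4 lags behind N6-C8.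

What of the bonds within the three-carbon unit and the azide? The saddle-point structure has a bond order of 1.42 for C8-C9 at the transition state and a bond order of 1.42 for C9-C4, and in the azide it has a bond order of 1.91 for N2-N3 and a bond order of 1.90 for N3-N6.

How does the charge on the incoming nitrogen compare between the two points? Beside a charge of -0.20 e on N2 at the reactant end of the path stands a charge of -0.32 e on N2 at the transition state.

Where, then, is the saddle point? On average the two forming and breaking bonds stand at 50% of their change in bond order, and the saddle point is central. Does the path pause anywhere between its two ends? The path has a single stage.

The energy comes next. Unless something else is named, an energy here is an electronic energy at ωB97M-V/def2-TZVP on geometries from B3LYP-D3(BJ)/def2-SVP in the gas phase, and a barrier is counted from the minimum at the reactant end of the path. The computed passage over the saddle point costs a 26.7 kcal/mol barrier in electronic energy above the minimum at the reactant end of the path at ωB97M-V/def2-TZVP//B3LYP-D3(BJ)/def2-SVP in the gas phase. For the step as a whole, the computed result is a reaction energy in electronic energy between the minima at the two ends of the path at ωB97M-V/def2-TZVP//B3LYP-D3(BJ)/def2-SVP in the gas phase that comes to 0.0 kcal/mol.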